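`C[C@@H:7](CC#N)[C:5](=O)[CH:4]=[N+:1]=[N-:6]`

The carbonyl carbon C5 carries its oxygen and stands between two carbons. On one side lies C4, which bears one hydrogen and the diazo group, bound through N1; N1 carries the formal positive charge and the terminal N6 the formal negative one. On the other side lies C7, a stereocentre bearing a hydrogen, a methyl group and a cyanomethyl group. The cyano group stands one methylene away from C7, and none of its bonds changes. The reaction as drawn is `C[C@@H:7](CC#N)[C:5](=O)[CH:4]=[N+:1]=[N-:6]>>C[C@@H:7](CC#N)[CH:4]=[C:5]=O.[N:1]#[N:6]`.

The step drawn here, read from left to right, is a Wolff rearrangement.

Which bonds are lost? Two bonds break. C7-C5 breaks, and C7 parts from the carbonyl carbon. C4-N1 breaks, and the pair N1 and N6 leaves the carbon chain as a separate molecule. One molecule goes in, and two come out.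

Which bond takes the place of these? C7-C4 forms. C7 keeps its hydrogen, its methyl group and its cyanomethyl group, and C4 stands at C7 where C5 stood in the reactant. The configuration drawn at C7 is the same on both sides, with C4 in the position of C5.

What becomes of the bonds that remain? C5-C4 rises to a double bond. N1-N6 rises to a triple bond. The organic product is the ketene `C[C@H:7]([CH:4]=[C:5]=O)CC#N`, in which C5 bears its oxygen and two double bonds, and C4 bears its hydrogen and C7. The other product is dinitrogen, `N#N`, and neither product carries a formal charge.

Both barriers are electronic energies in the gas phase, counted from the reactant at its lowest located minimum, on geometries from B3LYP-D3(BJ)/def2-SVP. 43.2 kcal/mol at B3LYP-D3(BJ)/def2-SVP, 33.5 kcal/mol at ωB97M-V/def2-TZVP: this step's barrier moves by -9.7 kcal/mol between the two. Among the 101 steps of its class computed alike the median move is -10.2 kcal/mol; between -11.1 kcal/mol and -8.2 kcal/mol lie eight of ten: this step lies inside that span. Add the class's median to a barrier at B3LYP-D3(BJ)/def2-SVP: in eight of ten or more of these steps the sum lay within 2.0 kcal/mol of the barrier at ωB97M-V/def2-TZVP; on a next step of the class allow for as much. This step's own sum, 33.0 kcal/mol, misses its barrier at ωB97M-V/def2-TZVP by 0.5 kcal/mol: within the allowance; without the median added the miss is 9.7 kcal/mol; this step is itself among the 101 steps counted.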